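What exactly is on the page? The reaction as drawn is `C1CCCCN1Cc1c(c(OC)ccc1/[CH:4]=[CH:7]/C(=O)c1cnccc1)O.[CH:6]1=[CH:5]C[CH:3]=[CH:8]1>>C1CN(CCC1)Cc1c(c(ccc1[C@H:4]1[C@@H:5]2C[C@H:3]([C@@H:7]1C(=O)c1cnccc1)[CH:8]=[CH:6]2)OC)O`.

This is a Diels-Alder reaction.

Before anything else, the two partners need reading. The substrate is `[CH:7](/C(=O)c1cnccc1)=[CH:4]\c1c(c(c(OC)cc1)O)CN1CCCCC1`, and the cyclopentadiene is `C1[CH:5]=[CH:6][CH:8]=[CH:3]1`. In the substrate, C4 and C7 are the two alkene carbons. C4 carries the aryl ring, and C7 carries the ketone, whose other side is a pyridine ring. The aryl ring also bears a methoxy group, a hydroxy group and a piperidinylmethyl arm. In the cyclopentadiene, C5 and C3 are the outer diene carbons, and C6 and C8 are the inner ones. Two bonds form, C4-C5 and C7-C3. C4-C7 drops to a single bond, as do C5-C6 and C8-C3, and C6-C8 becomes a double bond.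

How long are the two new bonds at the transition state, and what is the barrier? The forecaster had the drawings, the bonds that change, the method and what was asked, but no number. The forecaster reasoned that the ketone and its pyridine ring would lower the acceptor orbital of the alkene and put the largest coefficient on C4. It reasoned that the diene should therefore attack C4 first. The forecaster argued that the methoxy and hydroxy groups would feed electron density into the enone and make C4 less electrophilic, but it was mistaken about the hydroxy group, which is meta to the enone, so only the para methoxy group can do this. The forecaster concluded that C4-C5 should be the shorter new bond at the saddle point, with a moderate gap to C7-C3.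

For the barrier, the forecaster judged the cyclopentadiene a very reactive diene. The forecaster reasoned that the aryl group would add cost because its conjugation with the enone would be partly lost at the saddle point. It thought that the ring would also weaken the alkene as an acceptor. The forecaster assumed that dispersion between the partners would offset part of that cost.

Each of those claims needs a number behind it. The origin of both energies and geometries is a neural network potential, OrbMol v2. The potential stands in for ωB97M-V with def2-TZVPD. A small network taught on like steps at the potential's target DFT level corrected geometries and energies alike. Counting starts at the separate molecules, in gas-phase electronic energy.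

How do the two sides of the step compare in energy? The computation finds a reaction energy that comes to -29.6 kcal/mol between the separate, relaxed molecules of the two sides. And how high is the climb between them? This step has a 16.2 kcal/mol barrier. The blind forecast of 14.0 kcal/mol for the barrier lies 2.2 kcal/mol under the calculated value. The barrier is that of one initial conformer.

What do the bonds look like at the saddle point? The charges and the Wiberg bond orders are from GFN2-xTB. The alkene bond appears as C4-C7 with a bond order of 1.40 in the transition state. Within the cyclopentadiene, the same structure has C5-C6 with a bond order of 1.43, C6-C8 with a bond order of 1.42 and C8-C3 with a bond order of 1.45. The two new bonds appear as C4-C5 with a bond order of 0.35 and C7-C3 with a bond order of 0.32.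

How long are those two bonds in their final form? The computation finds C4-C5 measuring 1.57 Å at the path's end and C7-C3 at 1.55 Å at the product end of the path.

And at the saddle point? The computed structure has C4-C5 measuring 2.17 Å in the transition state. The forecast of 2.15 Å for C4-C5 is 0.02 Å shorter than the calculated value. For the other new bond, the same structure has C7-C3 measuring 2.19 Å in the transition structure. The guess of 2.35 Å for C7-C3 is 0.16 Å longer than the calculated value. The carbonyl group on the alkene lies away from the diene (exo), and the other approach is not told here.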